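Two bonds have to be made in `Clc1ccc([N:2]=[N+:5]=[N-:6])cc1.CS(=O)(=O)[C:7]#[N:8]>>CS(=O)(=O)[c:7]1[n:2](-c2ccc(Cl)cc2)[n:5][n:6][n:8]1`: N2-C7 and N6-N8. N2 is the azide nitrogen joined to the chlorophenyl ring, N5 is the central nitrogen with the formal positive charge, and N6 is the terminal nitrogen with the formal negative charge. C7 is the cyano carbon, joined to the sulfur of the methylsulfonyl group, and N8 is the cyano nitrogen, at the other end of a triple bond.

What do these two new bonds build? The three nitrogens of the azide and the two atoms of the cyano group end up in one ring. In `CS(=O)(=O)c1nnnn1-c1ccc(Cl)cc1` that ring has five members, four nitrogens and one carbon. The chlorophenyl ring stands on a ring nitrogen, the methylsulfonyl group stands on the ring carbon, and these two ring atoms are neighbours.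

The step drawn here, read from left to right, is a 1,3-dipolar cycloaddition of an organic azide to a cyano group.

One saddle point stands between the two ends of this step. How high is it, and what number belongs to the word barrier here? Here the level is ωB97M-V/def2-TZVP//B3LYP-D3(BJ)/def2-SVP in the gas phase, energies are told in electronic energy and a barrier is measured from the separated molecules, save where something else is named. On this footing the two reactants have to pass a barrier of 17.2 kcal/mol in electronic energy above the separated molecules at ωB97M-V/def2-TZVP//B3LYP-D3(BJ)/def2-SVP in the gas phase.

Does that number stay put when the structures stay as they are and only the energy method changes? With the saddle point and the minima on both sides kept as optimised at B3LYP-D3(BJ)/def2-SVP, the barrier in electronic energy above the separated molecules in the gas phase comes to 9.2 kcal/mol at B3LYP-D3(BJ)/def2-SVP, 17.7 kcal/mol at B3LYP/6-31G(d), 9.7 kcal/mol at B3LYP-D3(BJ)/6-31G(d), 20.0 kcal/mol at M06-2X/def2-TZVP and 17.2 kcal/mol at ωB97M-V/def2-TZVP.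

How far does a given value stand from the one at the level on which the structures were optimised? Three comparisons answer this, each starting from that level. In the first comparison, from B3LYP-D3(BJ)/def2-SVP to B3LYP/6-31G(d)//B3LYP-D3(BJ)/def2-SVP the barrier, counted from the separated molecules, rises by 8.5 kcal/mol; both barriers are in electronic energy in the gas phase. In the second, from B3LYP-D3(BJ)/def2-SVP to B3LYP-D3(BJ)/6-31G(d)//B3LYP-D3(BJ)/def2-SVP the barrier, counted from the separated molecules, moves by 0.5 kcal/mol: the two values count as about the same; both barriers are in electronic energy in the gas phase. In the third, from B3LYP-D3(BJ)/def2-SVP to M06-2X/def2-TZVP//B3LYP-D3(BJ)/def2-SVP the barrier, counted from the separated molecules, rises by 10.8 kcal/mol; both barriers are in electronic energy in the gas phase.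

Where does the step lead once the saddle point is passed? The step has a reaction energy of -30.1 kcal/mol in electronic energy between the minima at the two ends of the path at B3LYP-D3(BJ)/def2-SVP in the gas phase. The step shows a reaction energy of -32.8 kcal/mol in electronic energy between the minima at the two ends of the path at ωB97M-V/def2-TZVP//B3LYP-D3(BJ)/def2-SVP in the gas phase.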